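`o1[cH:8][cH:9][cH:4][cH:7]1.O=[N+]([O-])/[CH:3]=[CH:6]/C1CC1>>O=[N+]([O-])[C@H:3]1[C@@H:8]2O[C@@H:7]([CH:4]=[CH:9]2)[C@@H:6]1C1CC1`

`o1[cH:8][cH:9][cH:4][cH:7]1.O=[N+]([O-])/[CH:3]=[CH:6]/C(F)(F)F>>O=[N+]([O-])[C@@H:3]1[C@H:8]2O[C@H:7]([CH:4]=[CH:9]2)[C@H:6]1C(F)(F)F`

The two reactions shown share their class: either one, taken from left to right as drawn, is a Diels-Alder reaction.

Same in both members: the left-hand side is furan plus an alkene, and the alkene carries a nitro group on C3, with C3-C6 as its double bond. The furan ring runs from the oxygen through C8, C9, C4 and C7 and back to the oxygen. The right-hand side is one molecule: a ring of six carbons, C3, C8, C9, C4, C7, C6, with the oxygen spanning C8 and C7. Two bonds form, C8-C3 and C7-C6; neither exists on the left. No bond breaks outright. C3-C6 drops to a single bond, C8-C9 drops to a single bond, C4-C7 drops to a single bond, and C9-C4 rises to a double bond. The one group changed sits on C6. In the cyclopropyl member it is a three-membered carbon ring joined through one of its carbons; in the trifluoromethyl member it is one carbon bearing three fluorines. C6 is itself an atom whose bonds change, so on both sides the group stands directly on such an atom: on the left on the alkene carbon next to C3, on the right on the ring carbon bonded to C3 and C7.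

Structures are not part of the comparison: reactants and products are those optimised at B3LYP-D3(BJ)/def2-SVP for both levels; the reaction energies compared are electronic ones, for the gas phase; lower means further towards the negative; at 1.0 kcal/mol or less apart, two reaction energies are too close to call; one definition serves both members: right-hand side less left-hand side, taken between the separate, relaxed molecules of the two sides.

The cyclopropyl member has a reaction energy of -8.5 kcal/mol at B3LYP-D3(BJ)/def2-SVP, the trifluoromethyl member one of -16.7 kcal/mol: a difference of 8.2 kcal/mol, and the trifluoromethyl member lies lower.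

Taken at B3LYP-D3(BJ)/def2-TZVP, the reaction energy is -2.4 kcal/mol in the cyclopropyl member's case and -10.6 kcal/mol in the trifluoromethyl member's, so that the trifluoromethyl member lies 8.2 kcal/mol lower.

On paper, the trifluoromethyl member's reaction forwards and the cyclopropyl member's backwards add up to an exchange, whose energy is the trifluoromethyl member's reaction energy less the cyclopropyl member's.

The shifts from B3LYP-D3(BJ)/def2-SVP to B3LYP-D3(BJ)/def2-TZVP are +6.1 kcal/mol (the cyclopropyl member) and +6.1 kcal/mol (the trifluoromethyl member); the difference is -8.2 kcal/mol both times: unchanged to the tenth.

In this class, where 3,580 pairs of 3,825 reactions are counted, a reaction energy shifts by 7.7 kcal/mol in the median, a difference by 0.4 kcal/mol (sizes only); eight in ten differences change by 0.9 kcal/mol at most; ranking is possible at B3LYP-D3(BJ)/def2-SVP for 2,304 pairs: at B3LYP-D3(BJ)/def2-TZVP the ranking comes out the same in 2,049, opposite in 27, too close to call in 228; that count includes this pair.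

For one more pair from the class, the difference at B3LYP-D3(BJ)/def2-SVP is kept as the estimate at B3LYP-D3(BJ)/def2-TZVP, with 0.9 kcal/mol either way covering eight cases out of ten; of the 2,304 ranked pairs the ranking survives in 2,049; single reaction energies are shifted at least twice as much, 7.7 kcal/mol against 0.4 kcal/mol in the median; the counts compare one setting with the other and give no verdict on either level.

In this pair the difference is the same to the tenth at both settings, within the rule's 0.9 kcal/mol; at B3LYP-D3(BJ)/def2-SVP as at B3LYP-D3(BJ)/def2-TZVP, the lower reaction energy belongs to the trifluoromethyl member.

How often such an estimate holds was counted on some computed cases of the class; for further cases it may hold less often.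

With the geometries unchanged, a better level, ωB97M-V/def2-TZVP, gives reaction energies of -13.6 kcal/mol for the cyclopropyl member and -20.7 kcal/mol for the trifluoromethyl member.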